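How far does the barrier of this step depend on the level of theory?

Start from the reactant, `Fc1cc(F)cc([C:1]2=[CH:6][C@@H:3]3O[C@H:7]2[CH:4]=[CH:8]3)c1`. C1 carries the difluorophenyl group and is double-bonded to C6, which holds one hydrogen. The carbons C1, C6, C3, C8, C4 and C7 make up a six-membered ring, and the oxygen bridges C3 and C7. A second carbon-carbon double bond, C8-C4, stands on the far side of that ring from C1-C6.

The whole step as drawn is `Fc1cc(F)cc([C:1]2=[CH:6][C@@H:3]3O[C@H:7]2[CH:4]=[CH:8]3)c1>>Fc1cc(F)cc([C:1]#[CH:6])c1.o1[cH:3][cH:8][cH:4][cH:7]1`. Two bonds break, C3-C6 and C7-C1. C1-C6, drawn double in the reactant, is triple in the alkyne `C#Cc1cc(F)cc(F)c1`, which carries the difluorophenyl group away. The oxygen stays with C3, C8, C4 and C7 in the furan `[cH:4]1[cH:8][cH:3]o[cH:7]1`, where C3-C8 and C4-C7 rise to double bonds and C8-C4 drops to a single bond. The step drawn here, read from left to right, is a retro-Diels-Alder loss of an alkyne from a 7-oxanorbornadiene to a furan.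

The saddle point and the minima on both sides were optimised at B3LYP-D3(BJ)/def2-SVP in the gas phase. Every other level here is a single point on those geometries. What does each of those levels do to the barrier? How high does the barrier stand at each of them? And what becomes of the energy between the two sides of the step? Energies are given in electronic energy at B3LYP-D3(BJ)/def2-SVP in the gas phase, unless something else is named, and a barrier is counted from the reactant at its lowest located minimum.

Take the shifts one at a time, beginning with the two levels closest in name to the geometry's own. Going from B3LYP-D3(BJ)/def2-SVP to B3LYP/def2-SVP//B3LYP-D3(BJ)/def2-SVP, in electronic energy in the gas phase, moves the barrier, counted from the reactant at its lowest located minimum, by 0.5 kcal/mol, which counts as about the same. Now the basis set alone changes. Going from B3LYP-D3(BJ)/def2-SVP to B3LYP-D3(BJ)/def2-TZVP//B3LYP-D3(BJ)/def2-SVP, in electronic energy in the gas phase, lowers the barrier, counted from the reactant at its lowest located minimum, by 1.7 kcal/mol. Two levels then change functional and basis set at once. Going from B3LYP-D3(BJ)/def2-SVP to M06-2X/6-311+G(d,p)//B3LYP-D3(BJ)/def2-SVP, in electronic energy in the gas phase, raises the barrier, counted from the reactant at its lowest located minimum, by 2.8 kcal/mol. Going from B3LYP-D3(BJ)/def2-SVP to M06-2X/6-31G(d)//B3LYP-D3(BJ)/def2-SVP, in electronic energy in the gas phase, raises the barrier, counted from the reactant at its lowest located minimum, by 4.9 kcal/mol. The last level changes the functional and keeps the basis set. Going from B3LYP-D3(BJ)/def2-SVP to PBE0-D3(BJ)/def2-SVP//B3LYP-D3(BJ)/def2-SVP, in electronic energy in the gas phase, raises the barrier, counted from the reactant at its lowest located minimum, by 5.3 kcal/mol.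

With the shifts in hand, here are the barriers themselves, in the same order of levels. On the geometries optimised at B3LYP-D3(BJ)/def2-SVP, the saddle point's and those of the minima on both sides, the barrier in electronic energy above the reactant at its lowest located minimum in the gas phase comes to 35.0 kcal/mol at B3LYP-D3(BJ)/def2-SVP, 34.5 kcal/mol at B3LYP/def2-SVP, 33.3 kcal/mol at B3LYP-D3(BJ)/def2-TZVP, 37.8 kcal/mol at M06-2X/6-311+G(d,p), 39.9 kcal/mol at M06-2X/6-31G(d) and 40.3 kcal/mol at PBE0-D3(BJ)/def2-SVP.

Now compare the two sides of the step: the separated alkyne and furan against the reactant. The step carries a reaction energy of 13.0 kcal/mol in electronic energy between the separate, relaxed molecules of the two sides at B3LYP-D3(BJ)/def2-SVP in the gas phase. Next comes a reaction energy of 5.5 kcal/mol in electronic energy between the separate, relaxed molecules of the two sides at B3LYP/def2-SVP//B3LYP-D3(BJ)/def2-SVP in the gas phase. Then comes a reaction energy of 8.3 kcal/mol in electronic energy between the separate, relaxed molecules of the two sides at B3LYP-D3(BJ)/def2-TZVP//B3LYP-D3(BJ)/def2-SVP in the gas phase. The calculation also gives a reaction energy of 12.4 kcal/mol in electronic energy between the separate, relaxed molecules of the two sides at M06-2X/6-311+G(d,p)//B3LYP-D3(BJ)/def2-SVP in the gas phase. Beside it stands a reaction energy of 16.0 kcal/mol in electronic energy between the separate, relaxed molecules of the two sides at M06-2X/6-31G(d)//B3LYP-D3(BJ)/def2-SVP in the gas phase. The last value is a reaction energy of 21.9 kcal/mol in electronic energy between the separate, relaxed molecules of the two sides at PBE0-D3(BJ)/def2-SVP//B3LYP-D3(BJ)/def2-SVP in the gas phase.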